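`O=C(Nc1cc2c(ncnc2cc1OC)N1c2c(cccc2)CCC1)/[CH:5]=[CH:7]/CN(CC)CC.[CH:2]1=[CH:1][CH:6]=[CH:4]C1`

C7-C2 and C5-C4 are the bonds I have to make, and I read them off this reaction: `O=C(Nc1cc2c(ncnc2cc1OC)N1c2c(cccc2)CCC1)/[CH:5]=[CH:7]/CN(CC)CC.[CH:2]1=[CH:1][CH:6]=[CH:4]C1>>C(Nc1c(cc2ncnc(c2c1)N1c2ccccc2CCC1)OC)([C@H:5]1[C@@H:4]2C[C@H:2]([C@@H:7]1CN(CC)CC)[CH:1]=[CH:6]2)=O`. No bond has to break. C7-C5, C2-C1 and C6-C4 each drop to a single bond. C1-C6 becomes a double bond. This is a Diels-Alder reaction.

Now the neighbours. C7 carries a methylene that bears a diethylamino group. C5 carries the amide carbonyl, and the amide nitrogen sits on a fused aromatic ring system with a methoxy group beside it. On the other partner, C2 and C4 are the ends of the diene, and the ring methylene joins them. In the product that methylene bridges C2 and C4.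

I pair the atoms: C7 with C2, C5 with C4. The groups on C7 and C5 differ. That leaves me three open questions. How long are C7-C2 and C5-C4 in the transition state? Which partner gives up charge? How high is the barrier? A neural network potential named OrbMol v2 supplied the energies and geometries. The potential aims to copy ωB97M-V/def2-TZVPD. A small network trained on like steps at the potential's target DFT level corrected geometries and energies alike.

I take the distances. C5-C4 in the transition state, 2.25 Å, is longer than C7-C2, 2.14 Å. For scale, the product has C7-C2 of length 1.56 Å at the path's product end and a C5-C4 distance of 1.57 Å at the path's end.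

I want the bonding too. For that, Wiberg bond orders and charges are from GFN2-xTB. The saddle point has C7-C2 with a bond order of 0.38 in the transition state and C5-C4 with a bond order of 0.30.

Next, the drawn double bonds of the reactants. The alkene carbons give C7-C5 with a bond order of 1.46 at the transition state. In the cyclopentadiene I read C2-C1 with a bond order of 1.44 and C6-C4 with a bond order of 1.47. The drawn single bond of the diene shows C1-C6 with a bond order of 1.41.

Now the charge between the partners. Which one gives? The cyclopentadiene has given up electron density at the saddle point, and the substrate has taken up electron density at the transition state.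

One thing remains for the climb. How high is it? Values are gas-phase electronic energy, counted from the partners' complex. The calculation gives a barrier that comes to 21.2 kcal/mol. One arrangement and conformer of the partners was followed, and a lower one may exist.

And the product side? The computed balance of the step is a reaction energy of -22.0 kcal/mol between the minima at either end. The carbonyl group on the alkene lies under the diene (endo), and the other approach is not told here.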